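Which bonds form between the two molecules of `C[C:3](=[O:9])[C:5](c1ccco1)=[C:2]=[O:6].CO[C:8]#[CH:7]>>CO[c:8]1[o:9][c:3](C)[c:5](-c2ccco2)[c:2](=[O:6])[cH:7]1`, and between which labelled atoms?

A furan ring sits on C5, the outer carbon of the ketene unit of `C[C:3](=[O:9])[C:5](c1ccco1)=[C:2]=[O:6]`, whose central carbon C2 carries O6. A methyl group sits on C3, the carbonyl carbon of the acetyl group whose oxygen is O9. The other molecule, `CO[C:8]#[CH:7]`, is an alkyne with a methoxy group on C8 and a hydrogen on C7, its terminal carbon. On the right stands one molecule, `CO[c:8]1[o:9][c:3](C)[c:5](-c2ccco2)[c:2](=[O:6])[cH:7]1`, with a new ring that holds atoms of both reactants.

The step drawn here, read from left to right, is a [4+2] cycloaddition of an alpha-oxoketene with an alkyne to a 4H-pyran-4-one.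

The ketene molecule offers the chain O9, C3, C5, C2, with O9 and C2 as its open ends, and the alkyne offers C8 and C7. Two bonds are new on the product side: O9-C8 joins the acetyl oxygen to the carbon with the methoxy group, and C2-C7 joins the central ketene carbon to the terminal alkyne carbon. The new ring runs through O9, C3, C5, C2, C7 and C8. No pair of bonded atoms comes apart on the way across; the old bonds change in order alone. O9-C3 drops to a single bond, and C5-C2 drops to a single bond. C3-C5 rises to a double bond, and C8-C7 drops to a double bond.

For both reaction energies the reactant side's energy is taken off the product side's: a difference between the separate, relaxed molecules of the two sides; energies, geometries and harmonic frequencies alike come from B3LYP-D3(BJ)/def2-SVP, gas phase; throughout this class two molecules become one; each species counts as an ideal gas at 1 atm, 298.15 K. The correction of this step is +20.3 kcal/mol: its reaction energy is -79.2 kcal/mol in electronic energy and -58.9 kcal/mol in free energy. +16.2 kcal/mol is the entropy term by itself: two freely moving molecules have become one, which trades translation and rotation for vibration; beside the entropy term stands +4.1 kcal/mol of zero-point energy and thermal enthalpy. Class aside, over 22,021 computed steps in which two molecules become one, none larger than 28 non-hydrogen atoms, the corrections centre on a median of +18.1 kcal/mol, with four in five between +16.1 kcal/mol and +19.7 kcal/mol; where no class is known, add 18.1 kcal/mol to the electronic reaction energy and keep a margin of 2.0 kcal/mol. That margin comes from the classes counted, most of them cycloadditions, and does not hold for every class: many steps that join two molecules add only about 15 kcal/mol. In this one class 277 steps are counted: median correction +18.8 kcal/mol, four fifths of them between +17.5 kcal/mol and +20.1 kcal/mol; this step's own correction lies over that range. With the class known, add 18.8 kcal/mol to a further step's electronic reaction energy to get the one in free energy, with a margin of 1.3 kcal/mol, as far as that range reaches from the median; such a margin covers the correction alone and says nothing of how accurate either reaction energy is. The coarser rule, worked on this step, gives -61.1 kcal/mol where the calculation has -58.9 kcal/mol: 2.2 kcal/mol apart, outside the coarser rule's margin of 2.0 kcal/mol. By the class's median, -79.2 kcal/mol plus 18.8 kcal/mol, the estimate for this step is -60.4 kcal/mol: a gap of 1.5 kcal/mol to the computed -58.9 kcal/mol, outside the class's margin of 1.3 kcal/mol; the nearer estimate is the class's.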